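`COc1ccc[c:8]([O:9]/[C:2](C)=[N:5]/C)c1>>COc1ccc[c:8]([N:5](C)[C:2](C)=[O:9])c1`

`COC(=O)c1ccc[c:8]([O:9]/[C:2](C)=[N:5]/C)c1>>COC(=O)c1ccc[c:8]([N:5](C)[C:2](C)=[O:9])c1`

One class holds both reactions shown: taken from left to right as drawn, either one is a Chapman rearrangement.

One group is changed between the two reactions: a methoxy group in the methoxy member stands where a methoxycarbonyl group stands in the methoxycarbonyl member. On the left-hand side of each reaction is an aryl imidate. Its benzene ring is tied through ring carbon C8 to O9, and O9 is tied to C2, which carries a methyl group and a double bond to N5; N5 carries a methyl group of its own. On the right-hand side of each reaction is a tertiary amide. There C8 is tied to N5, N5 is tied to C2, and C2 bears O9 as a carbonyl oxygen. Both members change the same bonds. The C8-N5 bond forms and the C8-O9 bond breaks. O9-C2 rises to a double bond, and C2-N5 drops to a single bond. The changed group stands on a ring carbon, which is none of the atoms whose bonds change. On each side of each reaction, one ring carbon bearing a hydrogen lies between C8 and the carbon that carries the group, so the group is next to no reacting atom: it is further off, two ring bonds from C8.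

Which member has the lower, that is the more negative, reaction energy is said only for differences above 1.0 kcal/mol; for both members the reaction energy is taken between the reactant and the product, each at its lowest located minimum, right-hand side less left-hand side; the reaction energies compared are electronic ones, for the gas phase; the structures of reactants and products were optimised once, at B3LYP-D3(BJ)/def2-SVP, and both levels use them.

At B3LYP-D3(BJ)/def2-SVP, -21.1 kcal/mol is computed as the reaction energy of the methoxy member, -20.6 kcal/mol as that of the methoxycarbonyl member: too close to call, the difference being 0.5 kcal/mol.

The reaction energies at ωB97M-V/def2-TZVP are -21.6 kcal/mol (the methoxy member) and -19.3 kcal/mol (the methoxycarbonyl member); the methoxy member's reaction energy is the lower of the two, by 2.3 kcal/mol.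

Run the methoxycarbonyl member's reaction forwards and the methoxy member's backwards, on paper: the energy of that exchange is the methoxycarbonyl member's reaction energy less the methoxy member's.

Putting ωB97M-V/def2-TZVP in place of B3LYP-D3(BJ)/def2-SVP shifts the methoxy member's reaction energy by -0.5 kcal/mol and the methoxycarbonyl member's by +1.3 kcal/mol: the difference goes from +0.5 kcal/mol to +2.3 kcal/mol, a change of 1.8 kcal/mol.

In this class, where 178 pairs of 132 reactions are counted, a reaction energy shifts by 1.3 kcal/mol in the median, a difference by 0.5 kcal/mol (sizes only); eight in ten differences change by 0.9 kcal/mol at most; a lower member can be named at B3LYP-D3(BJ)/def2-SVP in 67 pairs: at ωB97M-V/def2-TZVP the same member is lower in 48, the other in none, and the call is too close in 19; this pair was itself counted.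

For a pair of the class that was not counted, the difference at B3LYP-D3(BJ)/def2-SVP is kept as the estimate at ωB97M-V/def2-TZVP, with 0.9 kcal/mol either way covering eight cases out of ten; the lower member stays the lower in 48 of 67 pairs that can be ranked; single reaction energies are shifted at least twice as much, 1.3 kcal/mol against 0.5 kcal/mol in the median; whether either level is right in itself, these counts do not say.

Held against that rule, this pair's difference changes by 1.8 kcal/mol, outside the rule's 0.9 kcal/mol; no ranking can be given at B3LYP-D3(BJ)/def2-SVP; at ωB97M-V/def2-TZVP the methoxy member is the lower.

How often such an estimate holds was counted on some computed cases of the class; for further cases it may hold less often.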